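Settle in, everyone, and look at this step on the board: `c1(OC)c(OC)c2c(=O)n3C[C@@H](O)[C@H]([c:8]4[cH:4][c:7]5c(cc4-c3cc2cc1)OCO5)O.F[C:6](F)F>>F[C:6](F)([C@H:4]1[C:8]2=C(c3n(c(=O)c4c(c(ccc4c3)OC)OC)C[C@H]([C@H]2O)O)C=C2[C:7]1OCO2)F`.

On first sight the forecaster pictured an electrophilic trifluoromethyl radical attacking C4 of the electron-rich methylenedioxy ring. What would that cost, and what would it pay? You would lose one aromatic sextet and gain a strong carbon-carbon sigma bond, so the forecaster judged the step clearly exothermic. An exothermic addition of so reactive a radical should have an early transition state, with the forming C4-C6 bond long. And the barrier? The forecaster reasoned that the hydrogen on C4 would let the radical in easily. It expected the ring oxygen at C7 to stabilise the developing radical. It reasoned, mistakenly, that the radical should also spread through the ring into the conjugated alkene of the isoquinolone part; that part is attached meta to C4, whereas the radical spreads to the ortho and para carbons. The forecaster argued that the oxygens should raise the ring's highest occupied orbital, which would suit the low-lying singly occupied orbital of the radical. Polar charge transfer should therefore help at the saddle point. Long-range attraction from the hydroxyl groups and the large substrate might pull the saddle point down further. All this should put the barrier below that of plain benzene. Yet the forecaster expected a positive barrier and no submerged one, since the aromatic sextet should begin to be disturbed.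

Now to the calculation. In kind, the step is an addition of a small carbon radical to a ring carbon of a six-membered aromatic ring.

Read the drawing with me. C6 is the radical carbon, and C4 is a ring carbon with a hydrogen, bonded to C7 and C8. C4-C6 is the one new bond. C4-C7 and C8-C4 each drop to a single bond, and the drawn product has its radical centre at C7.

For everything that comes next, barriers start from the separate molecules, in gas-phase electronic energy. Behind coordinates and energies stands the neural network potential OrbMol v2.

What does the whole step release? The calculation puts it at a reaction energy of -22.3 kcal/mol between the separate, relaxed molecules of the two sides. And how high is the climb? The computed profile has a 2.6 kcal/mol barrier. The blind forecast of 2.0 kcal/mol for the barrier proved 0.6 kcal/mol too low. The path started from a single initial conformer.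

What about the two ring bonds at C4? The reactant has C4-C7 at 1.37 Å at the reactant end of the path and a C8-C4 distance of 1.40 Å at the reactant end of the path. At the saddle point you read a C4-C7 distance of 1.40 Å at the transition state and a C8-C4 distance of 1.43 Å at the saddle. The product shows C4-C7 of length 1.48 Å at the end of the path and a C8-C4 distance of 1.52 Å at the end of the path.

Which leaves the bond that forms. In the product you find C4-C6 measuring 1.54 Å at the path's end. The computed saddle point has a C4-C6 distance of 2.19 Å at the saddle. The forecast of 2.35 Å for C4-C6 turned out 0.16 Å too long. The potential approximates ωB97M-V in def2-TZVPD. A fit to DFT on similar steps raised the energy of the separated reactants by four tenths of a kcal/mol.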